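The bonds to be made in `CS(=O)(=O)[N:3]=[N+:6]=[N-:2].c1ccc([C:5]#[CH:8])nc1>>CS(=O)(=O)[n:3]1[n:6][n:2][c:5](-c2ccccn2)[cH:8]1` are N3-C8 and N2-C5, and the drawing shows no bond that breaks. The step drawn here, read from left to right, is a 1,3-dipolar cycloaddition of an azide to an alkyne.

Read the azide from its sulfonyl end. The sulfur carries two oxygens and a methyl group, and its remaining bond goes to N3. N3 is doubly bonded to N6, which bears the formal plus charge, and N6 is doubly bonded to N2, which bears the formal minus charge. In the alkyne, C8 carries the hydrogen and C5 carries the pyridine ring, at the ring carbon next to the pyridine nitrogen. C8 and C5 share a triple bond.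

The drawn product `CS(=O)(=O)[n:3]1[cH:8][c:5](-c2ccccn2)[n:2][n:6]1` has a new ring of five atoms and no formal charges. The pairing is fixed by the drawing: N3 goes to C8, the carbon with the hydrogen, and N2 goes to C5, the carbon with the pyridine ring. N6 stays between N3 and N2, N3 keeps the sulfonyl group, and C5 keeps the pyridine ring.

Now to the path. What follows is electronic energy at B3LYP-D3(BJ)/def2-SVP in the gas phase, with each barrier counted from the complex of the two partners, wherever nothing else is named. By bond order is meant the Wiberg bond order in the IAO basis. The pairs of atoms to watch along it are N3 with C8 and N2 with C5. 4% into the stretch of the path in which the bonds change, the electronic energy at B3LYP-D3(BJ)/def2-SVP in the gas phase stands at 18.5 kcal/mol above the complex of the two partners; N3-C8 is 2.36 Å long (bond order 0.09), N2-C5 is 2.57 Å long (0.07).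

Where does the transition state lie? The transition state comes at 30% of the stretch of the path in which the bonds change. At that saddle point the reacting atoms N3, N6, N2, C5 and C8 form a ring of five atoms.

How high does the energy stand there? The calculation gives a 24.8 kcal/mol barrier at B3LYP-D3(BJ)/def2-SVP in the gas phase, in electronic energy, above the complex of the two partners. Beside it stands a 27.0 kcal/mol barrier at ωB97M-V/def2-TZVP//B3LYP-D3(BJ)/def2-SVP in the gas phase, in electronic energy, above the complex of the two partners.

How far have the two forming bonds come at that saddle point? At the transition state the two forming bonds stand, on average, at 23% of their change in bond order; under 40% counts as early and over 60% as late, so it is early; the per cent of the stretch measures something else, the place on the way. Along the path the bonds change in one stage.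

What do N3-C8 and N2-C5 look like on the other side of the saddle point? 96% into the stretch of the path in which the bonds change, the electronic energy at B3LYP-D3(BJ)/def2-SVP in the gas phase stands at 37.3 kcal/mol below the complex of the two partners; N3-C8 is 1.43 Å long (bond order 1.15), N2-C5 is 1.47 Å long (1.17). From the point at 96% of that stretch the energy has 19.7 kcal/mol yet to fall to the minimum at the product end of the path. For the whole step, the calculation finds a reaction energy of -57.0 kcal/mol at B3LYP-D3(BJ)/def2-SVP in the gas phase, in electronic energy, between the minima at the two ends of the path.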